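Question: what separates the endo and the exo path when the aldehyde `[O:1]=[CH:2]Cc1ccco1` adds across the diene `C/[CH:9]=[CH:5]/[CH:8]=[CH:3]/C`?

Answer: start with the groups on the reacting atoms. The diene is a chain of four carbons, C9, C5, C8 and C3, with one double bond between C9 and C5 and the other between C8 and C3. The two ends, C9 and C3, each carry one methyl group, and the inner atoms C5 and C8 carry hydrogen alone. In the aldehyde, O1 is the carbonyl oxygen and has no further neighbour. The carbonyl carbon C2 carries one hydrogen and a methylene group, and the methylene joins C2 to a furan ring.

The reaction as drawn is `C/[CH:9]=[CH:5]/[CH:8]=[CH:3]/C.c1coc(C[CH:2]=[O:1])c1>>C[C@H:9]1[CH:5]=[CH:8][C@@H:3](C)[O:1][C@@H:2]1Cc1ccco1`. C9-C2 forms and C3-O1 forms, and the reacting atoms close a ring of six atoms: O1, C2, C9, C5, C8 and C3. In that ring C5-C8 rises to a double bond. C9-C5 and C8-C3 drop to single bonds, and C2-O1 drops to a single bond. The furan ring and the two methyl groups stay outside the new ring, as substituents on C2, C9 and C3.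

Both paths make these same bonds. The fork lies in the name: one path is exo, the other endo. The exo path leads to `C[C@@H:3]1[CH:8]=[CH:5][C@H:9](C)[C@@H:2](Cc2ccco2)[O:1]1`, and the endo path leads to `C[C@@H:3]1[CH:8]=[CH:5][C@H:9](C)[C@H:2](Cc2ccco2)[O:1]1`. These two products differ in the configuration at C2 alone.

The forecaster reasoned that the saturated methylene spacer would offer the endo path no real stabilisation. It reasoned that the furylmethyl group on the endo path would be pushed toward the methyl group on C9 at the transition state. The exo approach should direct that group away from this methyl group and from the diene backbone. The forecaster expected that the exo path would have the lower barrier.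

The level is ωB97M-V/def2-TZVP//B3LYP-D3(BJ)/def2-SVP in the gas phase, the energies are given in electronic energy and a barrier is counted from the separated molecules, unless something else is named. On the two barriers, the blind forecast that the exo path would have the lower barrier does not hold: the barrier in electronic energy above the separated molecules at ωB97M-V/def2-TZVP//B3LYP-D3(BJ)/def2-SVP in the gas phase on the endo path, 22.3 kcal/mol, and that on the exo path, 22.4 kcal/mol, are about the same. As a gap, the barrier in electronic energy above the separated molecules at ωB97M-V/def2-TZVP//B3LYP-D3(BJ)/def2-SVP in the gas phase of the exo path and that of the endo path lie 0.1 kcal/mol apart, which counts as about the same. On this gap, the endo path and the exo path lie too close to name a winner.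

What do the two transition states look like? In each, the reacting atoms form a ring of six atoms. Bond orders are Wiberg bond orders in the IAO basis, at B3LYP-D3(BJ)/def2-SVP. Along the reaction coordinate, the transition state is central in both paths. For the forming bonds C9-C2 and C3-O1, the two paths are about the same in the mean share of their change in bond order that the two forming bonds have made, the share of its change in bond order that C9-C2 has made, the share of its change in bond order that C3-O1 has made and the synchronicity, all at the transition state.

The difference drawn into the structures remains the configuration at C2. For the two products of these paths, the reaction energy in electronic energy between the separate, relaxed molecules of the two sides at ωB97M-V/def2-TZVP//B3LYP-D3(BJ)/def2-SVP in the gas phase on the endo path, -29.3 kcal/mol, is lower than that on the exo path, -28.0 kcal/mol. A second pair of barriers belongs beside the first, and in it the barrier in electronic energy above the separated molecules at B3LYP-D3(BJ)/def2-SVP in the gas phase on the endo path, 18.3 kcal/mol, is higher than that on the exo path, 17.1 kcal/mol.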